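Take the groups on the reacting atoms, as they are drawn in `[cH:4]1[cH:1][n:6][n:5][cH:3][n:9]1.C1CC1[CH:11]=[CH2:8]>>C1CC1[C@@H:11]1[C@H:1]2[CH:4]=[N:9][C@H:3]([N:5]=[N:6]2)[CH2:8]1`. The left-hand partner is a six-membered ring of three carbons and three nitrogens, and each of its carbons carries one hydrogen. C1 is bonded to the ring carbon C4 and the ring nitrogen N6. C3 has two nitrogen neighbours, N5 and N9. Those two carbons stand opposite each other, with two atoms between them along either way round the ring: N6 and N5 on one, C4 and N9 on the other.

What about the second partner? Its alkene has two carbons. C8 is a bare methylene end, and C11 carries one hydrogen and the cyclopropyl group. The three-membered ring stays intact in the product, so it stands next to the reacting carbon C11 and takes no part in the bond changes.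

Which atoms join up? The product links C11 to C1, the ring carbon with one nitrogen neighbour, and C8 to C3, the ring carbon with two. Does anything leave? Nothing does: the product holds every atom of both partners, all three nitrogens included. C1 and C3 are now bridgeheads of a bicycle, tied by three bridges of two atoms each: N6 and N5, C4 and N9, C11 and C8. The first two bridges each carry a double bond as drawn, and the third is saturated.

How high is the pass to that bicycle?

Each number in a solvent rests on single points at the gas-phase geometries, in electronic energy at B3LYP-D3(BJ)/def2-SVP, and is set against the gas phase; the barrier is counted from the complex of the two partners; up to 0.5 kcal/mol counts as about the same. For this addition the calculation finds a barrier of 21.5 kcal/mol in the gas phase. The conductor-like model lowers the barrier by 1.1 kcal/mol in acetonitrile and lowers it by 0.5 kcal/mol in toluene: the second counts as about the same as in the gas phase. SMD lowers the barrier by 0.2 kcal/mol in acetonitrile and raises it by 0.7 kcal/mol in toluene: the first counts as about the same as in the gas phase. Between the conductor-like model and SMD the barrier differs most for toluene: by 1.2 kcal/mol, SMD's being the higher. By charge is meant the IAO charge. The labelled atoms are the six ring atoms of `[cH:4]1[cH:1][n:6][n:5][cH:3][n:9]1` and the two alkene carbons C8 and C11: at them C1-C11 and C3-C8 form, C1-N6, N5-C3, C3-N9, C4-C1 and C11-C8 each drop to a single bond, and N6-N5 and C4-N9 each rise to a double bond. Signs aside, the labelled atoms bear about as much charge at the transition state as at the reactant end of the path. Take 100 steps computed alike whose labelled atoms bear about as much charge, signs aside, at the transition state: acetonitrile in the conductor-like model lowers the barrier in 51 of them, leaves it about the same in 33 and raises it in 16; this step is among the 51 with the lower barrier; in SMD acetonitrile leaves this step's barrier about the same.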